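What does this step do to its atoms, and how is its reaction energy to be read?

Begin with the groups on the reacting atoms, and read them from the drawing: `O=[C:9]=[C:3](Cl)Cl.CC(C)(C(=O)C(F)(F)F)[C:6]#[CH:1]>>CC(C)(C(=O)C(F)(F)F)[C:6]1=[CH:1][C:9](=O)[C:3]1(Cl)Cl`.

As drawn, from left to right, this step is a [2+2] cycloaddition of a ketene with an alkyne to a cyclobutenone.

The left side has two molecules and the right side has one. In the ketene, C3 carries two chlorine atoms and C9 carries the oxygen through a double bond, while the C3-C9 bond between these two carbons is drawn double as well. The alkyne is terminal: C1 carries a hydrogen atom, and C6, at the other end of the triple bond C1-C6, carries a quaternary carbon with two methyl groups and a trifluoroacetyl group on it. Each partner brings two adjacent carbons to the product: the ketene gives C3 and C9, the alkyne gives C1 and C6. The product is a single molecule with a four-membered carbon ring. Two bonds are new on the product side. C3-C6 forms, joining the carbon with the two chlorine atoms to the alkyne carbon with the side chain, and C9-C1 forms, joining the ketene's carbonyl carbon to the alkyne carbon with the hydrogen. No bond is drawn as broken outright. C3-C9 drops to a single bond, and C1-C6 drops to a double bond. In the product, C3 stands between the ring carbonyl carbon C9 and the alkene carbon C6.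

Both reaction energies are differences between the separate, relaxed molecules of the two sides, product side less reactant side; the geometries, the harmonic frequencies and the energies all come from one level, B3LYP-D3(BJ)/def2-SVP in the gas phase; the class is one in which two molecules become one.

The electronic reaction energy of this step, -60.9 kcal/mol, becomes -57.3 kcal/mol with zero-point energy: the correction amounts to +3.6 kcal/mol.

Every vibration keeps some energy even at absolute zero, its zero-point energy, and the correction is the change of that energy; where two molecules join, part of their translation and rotation turns into new vibrations, which add to the product side's zero-point energy.

Leaving the class aside and counting all 30,156 computed steps in which two molecules become one, none larger than 28 non-hydrogen atoms, the corrections have their median at +4.5 kcal/mol; +3.4 kcal/mol to +5.6 kcal/mol holds four in five; so the rule by the count of molecules reads, for a step of no known class: its electronic reaction energy plus 4.5 kcal/mol, with 1.1 kcal/mol as the margin. That margin comes from the classes counted, most of them cycloadditions, and holds less often outside them.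

+3.9 kcal/mol is the median correction of 108 counted steps of this one class; four in five of them lie from +3.4 kcal/mol to +5.1 kcal/mol; this step lies inside that range.

With the class known, add 3.9 kcal/mol to a further step's electronic reaction energy to get the one with zero-point energy, with a margin of 1.2 kcal/mol, and at least four in five of the counted corrections lie that near the median; neither margin says how accurate a reaction energy is at this level: each measures the spread of the correction.

For this step the count of molecules alone leads to -56.4 kcal/mol, the calculation to -57.3 kcal/mol: a gap of 0.9 kcal/mol, inside the count's margin of 1.1 kcal/mol.

With the class's median instead, -60.9 kcal/mol plus 3.9 kcal/mol makes -57.0 kcal/mol, 0.3 kcal/mol away from the computed -57.3 kcal/mol, inside the class's margin of 1.2 kcal/mol; of the two the class's rule lands nearer.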